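I begin with the step itself. `CCCCCC[C:2]([C@@H]1COC(C)(C)N1C(=O)OC(C)(C)C)=[O:5].[RuH:6]<-1<-2<-3<-4<-5<-6(<-[cH]7[cH]5[cH]4[cH]3[cH]1[cH]72)[N](S(=O)(C)=O)CC[NH2:1]6>>CCCCCC[C@@H:2]([C@@H]1COC(C)(C)N1C(=O)OC(C)(C)C)[OH:5].[Ru:6]<-1<-2<-3<-4<-56(<-[cH]7[cH]1[cH]2[cH]5[cH]3[cH]47)[N](CC[NH:1]6)S(=O)(C)=O`. As drawn, C2-H6 and O5-H1 form, and Ru6-H6 and N1-H1 break. The step is a transfer of two hydrogens, one from ruthenium and one from nitrogen, to a carbonyl group. I read the metal next. The ligands on Ru6 at the start include benzene and a mesylated ethylenediamine. Ru6 also holds H6, and N1 holds H1. The carbonyl carbon C2 carries a hexyl chain and a dimethyl oxazolidine ring whose nitrogen bears a tert-butyl carbamate. Both energies and geometries were taken from OrbMol v2, which is a neural network potential. At the start and at the end the two molecules make up a single complex.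

The forecaster saw the structures, the type of step, the method and a remark on the start, but no number. The forecaster reasoned that the carbonyl took both hydrogens in a single concerted, asynchronous step through a ring, with H6 leading and H1 following late, already held to O5 by a hydrogen bond. It judged that the mesyl group drew electron density from the metal through its amido nitrogen, which made the hydride less eager but helped the metal accept the amido lone pair afterwards, and it reasoned that plain benzene acted the same way. It reasoned that the neighbouring carbon bearing nitrogen made C2 more electrophilic, while the protected ring added some steric cost. It expected a modest barrier, as the climb was counted from a bound complex in the gas phase. It expected the step to run slightly uphill, as the loss of the carbonyl pi bond and the unsaturated metal were only partly repaid by amido donation and any hydrogen bond from the alcohol. It judged the saddle point central to slightly late for the hydride.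

Now I turn to the calculation. OrbMol v2 aims to copy ωB97M-V/def2-TZVPD, and a small network taught at this level on similar steps corrected the electronic energies. Zero-point energy is not part of the electronic energies, while a hydrogen moves in this step. Counting starts at the first minimum, with gas-phase electronic energy. The step asks for a climb of 14.4 kcal/mol to the saddle point. The barrier counts from one arrangement and conformer of the partners, and a lower one may exist. The guess of 10.0 kcal/mol for the barrier was 4.4 kcal/mol too low. The end lies 1.6 kcal/mol above the start. For the end minus the start the guess came to 4.0 kcal/mol, 2.4 kcal/mol too high.

Then I go to the geometry. No bond lengths are given for the start and the end, as too few were checked. At the transition state the hydride lies nearer to carbon than to the metal but still bridges both, and the proton is on the move. At the transition state C2-H6 measures 1.22 Å, and at the saddle point Ru6-H6 is 1.92 Å. The forecast of 1.50 Å for C2-H6 in the transition state turned out 0.28 Å too long, and the forecast of 1.74 Å for Ru6-H6 at the transition state lay 0.18 Å too short. At the saddle point N1-H1 measures 1.12 Å, and O5-H1 is 1.42 Å at the saddle. At the transition state O5-C2 stands at 1.33 Å, and Ru6-N1 is 2.10 Å in the transition structure. The angle Ru6-H6-C2 is 155° at the transition state, and at the saddle point the angle N1-H1-O5 comes to 167°. I keep the whole path in view. A stop on the way, at an ion pair in which only the hydride has moved, is not ruled out by this method, and it would mean a second saddle point.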